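The bonds to be made and broken are named by the atom labels of the reaction `C[C:10]1=[CH:11][C@@H:1]2[C:2](=O)[O:6][C@H:3]1[CH:8]=[C:5]2c1cccs1>>C[c:10]1[cH:11][cH:1][c:5](-c2cccs2)[cH:8][cH:3]1.O=[C:2]=[O:6]`. As drawn, from left to right, this step is a retro-Diels-Alder loss of carbon dioxide from the bicyclic adduct of a 2-pyrone and an alkyne. The reactant `C[C:10]1=[CH:11][C@@H:1]2[C:2](=O)[O:6][C@H:3]1[CH:8]=[C:5]2c1cccs1` is a bicycle whose bridgehead carbons, C1 and C3, each bear one hydrogen, and three two-atom bridges join them. One bridge is the lactone unit O6-C2: C2 carries the carbonyl oxygen and is bonded to C1, while O6 is bonded to C3. Another bridge is the drawn double bond C11-C10, with C11 on C1 and C10 on C3; C10 carries a methyl group and C11 a hydrogen. The remaining bridge is the drawn double bond C5-C8, with C5 on C1 and C8 on C3; C5 carries a thiophene ring, attached through the ring carbon next to sulfur, and C8 a hydrogen. Two bonds break, C1-C2 and C3-O6, and no bond forms between atoms that are apart in the reactant. The lactone bridge leaves as carbon dioxide, `O=[C:2]=[O:6]`, in which O6-C2 rises to a double bond. The six carbons of the other two bridges and the bridgeheads now form the benzene ring of `C[c:10]1[cH:11][cH:1][c:5](-c2cccs2)[cH:8][cH:3]1`, where C1-C11, C1-C5, C10-C3 and C3-C8 gain double-bond character. In that ring the methyl group on C10 stands para to the thiophene ring on C5, and C1 and C3 each bear a hydrogen as their one substituent. One level throughout, B3LYP-D3(BJ)/def2-SVP, gas phase, geometries and harmonic frequencies included; in this class one molecule passes through the saddle point; each barrier is taken from the reactant at its lowest located minimum. The energy that vibrations keep at absolute zero, the zero-point energy, differs between starting point and saddle point: that difference is added to the electronic barrier. With zero-point energy the barrier of this step reads 12.7 kcal/mol, in electronic energy 14.4 kcal/mol: they differ by the correction, -1.7 kcal/mol. -1.7 kcal/mol is the median correction over 356 of the class's steps, and -1.9 kcal/mol to -1.5 kcal/mol holds four in five of them; the step told here lies inside that range. The rule to carry over: electronic barrier less 1.7 kcal/mol gives the barrier with zero-point energy, within 0.2 kcal/mol for at least four in five counted steps. Here: 12.7 kcal/mol with the median correction, 12.7 kcal/mol by the calculation: 0.0 kcal/mol apart, inside the margin.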